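Which bonds have to be made and broken, and between which labelled atoms, in `[H]/N=C/[CH:8]=[CH:6]\[N:9](C)[CH3:4]>>[H]/N=C/[CH:8](/[CH:6]=[N:9]/C)[CH3:4]`? A carbon-carbon bond forms, a carbon-nitrogen bond breaks, a carbon-nitrogen single bond becomes a double bond and a carbon-carbon double bond becomes a single bond: this pattern the step shares with the other members of its class, steps that start from one molecule, all from two public data sets, all recomputed at one level. The class takes in which changing bonds share an atom and leaves out all else in a structure; in size the members go up to 10 non-hydrogen atoms.

Which atoms carry those changes? C4-C8 forms and C4-N9 breaks, and C4 is the carbon of a methyl group. N9-C6 rises to a double bond, and C6-C8 drops to a single bond.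

What is the starting molecule? It is built on an open chain of five non-hydrogen atoms: an imine nitrogen bearing one hydrogen, the imine carbon, then C8, C6 and N9. It carries no formal charge.

What stands at the reacting atoms? C8 bears one hydrogen and is joined to the imine carbon. C6 bears one hydrogen and lies between C8 and N9. N9 is an amine nitrogen with three carbon neighbours: C6, C4 and a second methyl group.

What do the reacting atoms form at the saddle point? There C4, C8, C6 and N9 form a ring of four atoms.

What is new in the product? C8 now bears a methyl group through C4, beside its hydrogen, the imine carbon and C6. C6 and N9 make up a second imine, and N9 now bears one methyl group.

Measured from the minimum at the reactant end of the path, the two barriers share one level, B3LYP-D3(BJ)/def2-SVP in the gas phase, which also gave geometries and harmonic frequencies; in this class one molecule passes through the saddle point. At absolute zero the vibrations still hold energy, the zero-point energy; its change up to the saddle point corrects the electronic barrier. A correction of -4.2 kcal/mol leads from this step's barrier of 83.7 kcal/mol in electronic energy to 79.5 kcal/mol with zero-point energy. 194 steps of the class are counted: their median correction is -2.3 kcal/mol, and four of five run from -3.1 kcal/mol to -1.6 kcal/mol; this step's correction lies under that range. A margin of 0.8 kcal/mol around the electronic barrier less 2.3 kcal/mol took in at least four in five of these steps: keep it for a further step. Here: 81.4 kcal/mol with the median correction, 79.5 kcal/mol by the calculation: 1.9 kcal/mol apart, outside the margin.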